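Take the step as drawn, `O=[C:8]([N:5]=[N+:7]=[N-:2])[CH2:6]C1OCCO1>>[N:2]#[N:7].O=[C:8]=[N:5][CH2:6]C1OCCO1`, and read off what sits on the reacting atoms. What does C8 carry? It has three neighbours: a doubly bonded oxygen, the nitrogen N5, and the methylene carbon C6. N5 is the inner end of an azide group, the chain N5, N7, N2, drawn with a formal positive charge on N7 and a formal negative charge on N2. The reactant, `[N-:2]=[N+:7]=[N:5][C:8](=O)[CH2:6]C1OCCO1`, is therefore an acyl azide, and N5 carries no hydrogen. And what does C6 carry? It has two hydrogens, and besides C8 it has one further neighbour, a ring carbon.

What kind of ring is that? It is a five-membered ring of three carbons and two oxygens, and the carbon attached to the chain stands between the two oxygens. The other two ring carbons are a pair of methylene groups. Every atom of this ring keeps its bonds across the step as drawn, and the bond that ties the ring to C6 stays in place too.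

As drawn, from left to right, this step is a Curtius rearrangement.

Now compare the two sides, atom by atom. What forms? C6-N5 forms, and this is the one new bond of the step. What breaks? C6-C8 breaks, and N5-N7 breaks as well, so two bonds are lost. Two more bonds stay in place and change their order. C8-N5 rises to a double bond, and N7-N2 rises to a triple bond.

What do those changes leave you with? N7 and N2 depart as `N#N`, a neutral molecule of dinitrogen. The rest is `O=[C:8]=[N:5][CH2:6]C1OCCO1`, an isocyanate. Look at how its atoms are joined: C8 now stands between its oxygen and N5, with a double bond to each. N5 has C8 and C6 as its two neighbours. C6 still has its two hydrogens and its ring carbon, and the five-membered ring now hangs on a methylene group bound to nitrogen. Neither product carries a formal charge.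

So one path leads from the acyl azide to both products, and it passes through a single saddle point. Where on that path does the saddle point lie?

Energies are electronic, at B3LYP-D3(BJ)/def2-SVP in the gas phase, counted from the minimum at the reactant end of the path; how far a bond has come means the share made of its change in Wiberg bond order between the path's two ends. 36.2 kcal/mol up to the saddle point, -47.7 kcal/mol from end to end of the path. At the saddle point C6-N5 measures 2.17 Å (bond order 0.17), C6-C8 measures 1.59 Å (bond order 0.78) and N5-N7 measures 1.83 Å (bond order 0.44). The 165 steps of its class, computed alike, have a median of 35% for how far the three forming and breaking bonds have come at the saddle point, and eight of ten lie between 33% and 36%; here it is 35% on the mean: this step lies at that median. Halved at the median of their reaction energies, -47.7 kcal/mol, these steps show a median of 35% at the saddle points of the more downhill half and of 35% in the other half: within a point of each other: in this class the two halves do not part; this step is of the more downhill half. The 87 classes computed alike, cut in three by their median reaction energies: in the most downhill third (-107.9 kcal/mol to -31.5 kcal/mol) the classes' saddle points lie at a median of 27%, in the middle third at 39%, in the third at the uphill end (-9.5 kcal/mol to +39.7 kcal/mol) at 51%; this step's class, at -47.7 kcal/mol, is of the first third; for related steps textbooks know this direction, the more downhill the earlier the saddle point, as the Hammond postulate. In this step's class the bonds have come within 2 points of the class's median in eight of ten or more of the steps: so much to allow for on a next step of the class. With the geometries unchanged, a better level, ωB97M-V/def2-TZVP, gives this step a barrier of 28.0 kcal/mol. For steps of this kind ωB97M-V/def2-TZVP puts the reaction energy about 8 kcal/mol lower than B3LYP-D3(BJ)/def2-SVP does, which would make it about -56 kcal/mol for this step. At ωB97M-V/def2-TZVP the median reaction energy for this step's class would be about -56 kcal/mol in place of -47.7 kcal/mol.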